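Which bonds have to be made and broken in `c1coc([C:2](CCC/[CH:1]=[CH:8]/[CH:5]=[CH2:7])=[CH2:6])c1>>c1coc([C@@:2]23CCC[C@H:1]2[CH:8]=[CH:5][CH2:7][CH2:6]3)c1`? The step drawn here, read from left to right, is an intramolecular Diels-Alder reaction.

Two new bonds have to be made: C7-C6 and C1-C2. The other four bonds on the list stay in place and change their order. C5-C8 rises to a double bond, and C7-C5, C8-C1 and C6-C2 each drop to a single bond.

The starting material is one molecule that carries both reacting parts. One part is a run of four carbons, C7, C5, C8 and C1, with double bonds at C7-C5 and C8-C1 and a single bond at C5-C8. C7 is a bare methylene end. C5 and C8 each carry one hydrogen. C1 carries one hydrogen and the tether, a chain of three methylene groups that runs across to C2.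

The other reacting part is the double bond C6-C2. C6 is another methylene end, with two hydrogens. C2 has no hydrogen: it bears the tether and a furan ring, attached through the ring carbon next to the ring oxygen. That furan ring sits directly on a reacting atom, yet none of its own bonds is on the list of changes.

So the new bond C7-C6 joins the two methylene ends, which carry no substituent. The new bond C1-C2 joins the two ends that carry the tether, and it links two carbons that are already connected through those three methylene groups.

In the product, a six-membered carbon ring runs through C1, C8, C5, C7, C6 and C2, and its one double bond is C5-C8. A five-membered ring runs through C1, C2 and the three tether carbons. The two rings share the C1-C2 bond, so the product is a fused bicycle. C2 is now a quaternary carbon, bonded to C1, C6, the tether and the furan ring. C1 keeps its hydrogen and stands next to C8, one end of the ring double bond. Both C1 and C2 are drawn as stereocentres in the product.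

At B3LYP-D3(BJ)/def2-SVP in the gas phase: electronic energies, counted from the minimum at the reactant end of the path; a bond's progress is the share made of its change in Wiberg bond order between the path's two ends.

The step has a barrier of 20.7 kcal/mol and a reaction energy of -25.9 kcal/mol.

At the saddle point C7-C6 measures 2.16 Å (bond order 0.43) and C1-C2 measures 2.36 Å (bond order 0.25).

The 166 steps of its class, computed alike, have a median of 35% for how far the two forming bonds have come at the saddle point, and eight of ten lie between 33% and 38%; here it is 35% on the mean: this step lies inside that span.

Up to a reaction energy of -36.3 kcal/mol, their median, these steps make up the more downhill half, with saddle points at a median of 34%; the other half at 37%: in this class the bonds have come less far at the saddle points of the more downhill steps; this step is of the less downhill half.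

Beside two other classes computed alike, from the most downhill on, each with its median reaction energy and the median of how far the bonds have come at its saddle points: this step's own class, 166 steps: -36.3 kcal/mol, 35%; 32 steps of the kind a cycloreversion of a primary ozonide to a carbonyl oxide and a carbonyl compound: -10.1 kcal/mol, 54%; 158 steps of the kind a loss of carbon monoxide from a furan-2,3-dione to an alpha-oxoketene: +18.8 kcal/mol, 69%.

On a next step of this step's class allow for 3 points to either side of the class's median: eight of ten or more of its steps lie within that; less far the more downhill that next step is.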